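The bonds to be made and broken in `C[Se@:4](=[O:2])[C:6](C)(CC1OCCO1)[CH3:3]>>C[Se:4][OH:2].C[C:6](CC1OCCO1)=[CH2:3]` are these: H3-O2 forms, H3-C3 breaks and C6-Se4 breaks. As drawn, from left to right, this step is a selenoxide syn elimination. On the left, Se4 carries O2, a methyl group and C6. C6 bears no hydrogen: its four neighbours are Se4, C3, a methyl group and a methylene group that leads to a five-membered ring with two oxygen atoms. That ring stands unchanged on both sides of the arrow. H3 sits on C3, a methyl carbon bound to C6. O2 takes up H3, Se4 leaves C6, Se4-O2 drops to a single bond, and C3-C6 rises to a double bond. The products are the selenium compound `C[Se:4][OH:2]`, in which Se4 keeps its methyl group and O2 now bears the former H3, and the alkene `C=C(C)CC1OCCO1`.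

The saddle point of this step and the minima on both sides were optimised at B3LYP-D3(BJ)/def2-SVP; B3LYP-D3(BJ)/def2-TZVP and ωB97M-V/def2-TZVP are single points on those geometries. Three questions stand open. How high is the barrier at each level? How far apart do the levels place it? What energy separates the two sides of the step? Unless something else is named, barriers are counted from the reactant at its lowest located minimum and given in electronic energy, in the gas phase, at B3LYP-D3(BJ)/def2-SVP.

The next level in line keeps the functional of the geometry's own level and takes another basis set. Set against B3LYP-D3(BJ)/def2-SVP, B3LYP-D3(BJ)/def2-TZVP//B3LYP-D3(BJ)/def2-SVP raises the barrier, counted from the reactant at its lowest located minimum, by 2.9 kcal/mol; both barriers are in electronic energy in the gas phase. The level after that has this same basis set under another functional. Set against B3LYP-D3(BJ)/def2-SVP, ωB97M-V/def2-TZVP//B3LYP-D3(BJ)/def2-SVP raises the barrier, counted from the reactant at its lowest located minimum, by 8.8 kcal/mol; both barriers are in electronic energy in the gas phase. Now the barriers themselves, in the same order of levels. Keeping the structures of the saddle point and of the minima on both sides as B3LYP-D3(BJ)/def2-SVP gave them, the barrier in electronic energy above the reactant at its lowest located minimum in the gas phase is 17.1 kcal/mol at B3LYP-D3(BJ)/def2-SVP, 20.0 kcal/mol at B3LYP-D3(BJ)/def2-TZVP and 25.9 kcal/mol at ωB97M-V/def2-TZVP.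

The remaining question concerns the two sides of the step. For the selenoxide and its two products, the calculation arrives at a reaction energy of 6.3 kcal/mol at B3LYP-D3(BJ)/def2-SVP in the gas phase, in electronic energy, between the separate, relaxed molecules of the two sides. Beside it stands a reaction energy of 3.5 kcal/mol at B3LYP-D3(BJ)/def2-TZVP//B3LYP-D3(BJ)/def2-SVP in the gas phase, in electronic energy, between the separate, relaxed molecules of the two sides. The third level yields a reaction energy of 3.5 kcal/mol at ωB97M-V/def2-TZVP//B3LYP-D3(BJ)/def2-SVP in the gas phase, in electronic energy, between the separate, relaxed molecules of the two sides.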